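`CC[C@@H:4](C1CC1)[C:6](=O)[N:5]=[N+:3]=[N-:8]`

Take the three bonds C4-N5, C4-C6 and N5-N3 in `CC[C@@H:4](C1CC1)[C:6](=O)[N:5]=[N+:3]=[N-:8]>>CC[C@@H:4](C1CC1)[N:5]=[C:6]=O.[N:3]#[N:8]`: which of them do you have to make, and which do you have to break? The step drawn here, read from left to right, is a Curtius rearrangement. On the left you have one molecule, an acyl azide. Its carbonyl carbon C6 carries a double bond to oxygen and is joined to C4 on one side and to N5 on the other. N5 starts the azide chain N5, N3, N8, drawn with a positive charge on N3 and a negative charge on N8. On the right you have two molecules: the isocyanate `CC[C@H:4]([N:5]=[C:6]=O)C1CC1` and dinitrogen `[N:3]#[N:8]`. What is new? C4-N5 forms, and it is the one new bond. What is gone? C4-C6 breaks, and N5-N3 breaks, which cuts the chain between N5 and N3. What about C6-N5? Drawn single on the left, it rises to a double bond on the right, and C6 ends with two double bonds, one to N5 and one to its oxygen. And N3-N8? Drawn double in the azide, it is the triple bond of dinitrogen, and both formal charges are gone. What sits at C4? You find a hydrogen, an ethyl group and a cyclopropyl group, and C4 is drawn as a stereocentre on both sides, with N5 in the place that C6 has on the left.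

The geometries come from B3LYP-D3(BJ)/def2-SVP and stay the same at both levels; reaction energies are differences between the separate, relaxed molecules of the two sides; all energies are electronic energies in the gas phase. The reaction energy of this step is -48.5 kcal/mol at B3LYP/def2-SVP, -45.2 kcal/mol at B3LYP-D3(BJ)/def2-SVP: the reaction energy shifts by +3.3 kcal/mol. In this class, with 224 steps counted, the shift has a median of +3.2 kcal/mol, eight of ten from +2.4 kcal/mol to +3.8 kcal/mol; among those counted, this step lies inside that span. For a further step of this class, the estimate of the reaction energy at B3LYP-D3(BJ)/def2-SVP is the value at B3LYP/def2-SVP plus 3.2 kcal/mol, allowing 0.8 kcal/mol, as far as that span reaches from the median; it is the shift's spread that the margin measures: how near either level comes to the true value is another matter. On this step: -48.5 kcal/mol plus 3.2 kcal/mol gives -45.3 kcal/mol; at B3LYP-D3(BJ)/def2-SVP the calculation gives -45.2 kcal/mol; the difference, 0.1 kcal/mol, is inside the margin. For steps of this kind the more reliable ωB97M-V/def2-TZVP puts the reaction energy about 9 kcal/mol lower than B3LYP-D3(BJ)/def2-SVP does, which would make it about -54 kcal/mol for this step.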